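Notes to self on the addition of methanol to the little nitrogen-oxygen-nitrogen chain. Start with what is drawn. The alcohol `C[OH:2]` has a methyl group on O2, and O2 carries H2. The partner `[H]/[N:1]=[O+:6]/[N-:5]C` is a chain of three heavy atoms: N1 bears one hydrogen and is drawn with a double bond to O6, O6 has a formal positive charge, and N5 has a formal negative charge and a methyl group. The product is `C[N:5]([O:2]C)[O:6][NH2:1]`. There N5 holds three substituents: its methyl group, the methoxy oxygen O2, and O6. N1 has become an amino end on O6.

Reading off the changes: N5-O2 forms, N1-H2 forms, and O2-H2 breaks. The alcohol hands its hydrogen to one end of the chain and its oxygen to the other end, all in the same step. O6 sits between the two ends and keeps both of its neighbours.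

Questions I want answered. Does the path have one stage or several? Where on the path does the transition state lie? How far has each of the three bonds come there? How high is the climb, and where does the energy stand at the product end?

Two conventions so the numbers make sense when I come back to this: bond orders are Wiberg bond orders in the IAO basis. And for the energies, barriers are counted from the complex of the two partners; unless something else is named they are given in electronic energy, in the gas phase, at B3LYP-D3(BJ)/def2-SVP.

On the shape of the path, the path runs in one stage. For the position of the top, the transition state comes at 28% of the stretch of the path in which the bonds change.

At the top the thing to look at is H2, sitting between O2 and N1, and the gap between N5 and O2. The computed path shows that at 28% of the stretch of the path in which the bonds change the electronic energy at B3LYP-D3(BJ)/def2-SVP in the gas phase is 19.0 kcal/mol above the complex of the two partners, with N5-O2 at 2.19 Å (bond order 0.33), N1-H2 at 1.22 Å (0.55), O2-H2 at 1.30 Å (0.36). How do the three bonds stand relative to each other at that point? For the two bonds to the hydrogen, N1-H2 and O2-H2 are about equally far along at the transition state. For the heavy-atom bond against the hydrogen's new bond, at the transition state, N1-H2 is further along than N5-O2. As an overall placement, judged by how far the bond changes have come, the transition state is central.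

The climb itself comes out as a barrier of 19.0 kcal/mol in electronic energy above the complex of the two partners at B3LYP-D3(BJ)/def2-SVP in the gas phase. A single-point energy on the same geometry yields a barrier of 22.6 kcal/mol in electronic energy above the complex of the two partners at ωB97M-V/def2-TZVP//B3LYP-D3(BJ)/def2-SVP in the gas phase.

Next, go to the product end and check the same three distances again, with an eye on the N5 to O2 separation and on where H2 has ended up. Near the end of the path, at 98% of the stretch of the path in which the bonds change the electronic energy at B3LYP-D3(BJ)/def2-SVP in the gas phase is 7.2 kcal/mol below the complex of the two partners, with N5-O2 at 1.54 Å (bond order 0.88), N1-H2 at 1.03 Å (0.89), O2-H2 at 2.07 Å (0.03).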